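What happens to the barrier of this nitrone cycloaddition when the 4-pyridyl ring on the alkyne is replaced by a (methoxycarbonyl)methyl group?

Let us begin with what the drawing tells you, before any energy: `C[C:6]1=[N+:4]([O-:1])CCC1.c1cc([C:7]#[CH:2])ccn1>>C[C@:6]12CCC[N:4]1[O:1][C:7](c1ccncc1)=[CH:2]2`. Take the nitrone `C[C:6]1=[N+:4]([O-:1])CCC1` first. N4 carries O1, C6 carries a methyl group, and C6 and N4 belong to a five-membered ring. In the 4-pyridyl alkyne `[CH:2]#[C:7]c1ccncc1`, C2 is the terminal carbon with its hydrogen, and the pyridine ring sits directly on C7. In the second alkyne, `[CH:2]#[C:7]CC(=O)OC`, C7 carries a methylene, and that methylene bears the ester group. Two bonds form, C6-C2 and O1-C7, and five atoms close into the new ring: O1, N4, C6, C2 and C7. C6-N4 drops to a single bond, and the triple bond C2-C7 becomes a double bond. The nitrone is the same in both reactions, and the one change sits on C7, an atom that gains a bond.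

Now, what could one say from the structures alone? The forecaster reasoned that the saturated methylene would insulate the triple bond from the ester. That alkyne should then behave like an alkyl-substituted one and offer a nitrone little. The forecaster judged the 4-pyridyl ring electron poor and in direct conjugation with the triple bond. That ring should pull down the empty orbital of the alkyne and improve its interaction with the nitrone. The forecaster expected a lower barrier for the 4-pyridyl member and a moderate gap between the two.

Unless the sentence names something else, read every energy as electronic energy at ωB97M-V/def2-TZVP on geometries from B3LYP-D3(BJ)/def2-SVP in the gas phase and every barrier as measured from the separated molecules. The blind forecast that the 4-pyridyl member would have the lower barrier does not hold: the barrier in electronic energy above the separated molecules at ωB97M-V/def2-TZVP//B3LYP-D3(BJ)/def2-SVP in the gas phase for the 4-pyridyl member, 12.9 kcal/mol, is higher than that for the (methoxycarbonyl)methyl member, 10.6 kcal/mol. As to the size of the gap, the blind forecast of 2.5 kcal/mol for the gap by which the 4-pyridyl member would lie below the other, both barriers taken in electronic energy above the separated molecules at ωB97M-V/def2-TZVP//B3LYP-D3(BJ)/def2-SVP in the gas phase, came out 4.8 kcal/mol too large. Taken from one member to the other, the barrier in electronic energy above the separated molecules at ωB97M-V/def2-TZVP//B3LYP-D3(BJ)/def2-SVP in the gas phase of the 4-pyridyl member lies 2.3 kcal/mol above that of the (methoxycarbonyl)methyl member. For comparison, the barrier in electronic energy above the separated molecules at B3LYP-D3(BJ)/def2-SVP in the gas phase for the 4-pyridyl member, 7.8 kcal/mol, is higher than that for the (methoxycarbonyl)methyl member, 5.4 kcal/mol.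

Now look at the two transition states side by side, one bond at a time. The group stands on C7, and O1-C7 is the new bond there. O1-C7 at the transition state of the (methoxycarbonyl)methyl member, 2.10 Å, is shorter than that bond at the transition state of the 4-pyridyl member, 2.19 Å. C6-C2 is the other new bond, at the terminal carbon. C6-C2 at the transition state of the (methoxycarbonyl)methyl member, 2.16 Å, is longer than that bond at the transition state of the 4-pyridyl member, 2.12 Å.

By bond order is meant the Wiberg bond order in the IAO basis, at B3LYP-D3(BJ)/def2-SVP. How far has each new bond come? The two members are about the same in the share of its change in bond order that C6-C2 has made and the share of its change in bond order that O1-C7 has made, all at the transition state. The transition state is early in both members.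

The step ends in the fused bicycles `C[C@@]12C=C(c3ccncc3)ON1CCC2` and `COC(=O)CC1=C[C@@]2(C)CCCN2O1`. The reaction energy in electronic energy between the separate, relaxed molecules of the two sides at ωB97M-V/def2-TZVP//B3LYP-D3(BJ)/def2-SVP in the gas phase for the (methoxycarbonyl)methyl member, -50.8 kcal/mol, is lower than that for the 4-pyridyl member, -48.9 kcal/mol.

And the bond lengths at the transition state, which of them goes with the barrier in this pair?

In this pair the lower barrier in electronic energy above the separated molecules at ωB97M-V/def2-TZVP//B3LYP-D3(BJ)/def2-SVP in the gas phase goes with the shorter O1-C7 distance at the transition state.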